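`CO[C:2]1=[CH:4][C@@H:3](C)[O:1][C:9](=O)[CH2:6]1`

Start with what the drawing alone can vouch for: which groups sit where. The ring as drawn has six atoms. C2 carries a methoxy group and shares the ring double bond with C4. C3 carries a methyl group and a hydrogen, and it is bonded to the ring oxygen O1. C9 is a carbonyl carbon joined to O1 and to C6, and C6 is a methylene group bonded to C2. The reaction to be examined is `CO[C:2]1=[CH:4][C@@H:3](C)[O:1][C:9](=O)[CH2:6]1>>CO[C:2](/[CH:4]=[CH:3]/C)=[CH2:6].O=[C:9]=[O:1]`. As drawn, from left to right, this step is a retro-hetero-Diels-Alder loss of carbon dioxide from a 3,6-dihydro-2-pyranone to a diene.

What must change to get from one side to the other? Two ring bonds break, C6-C9 and C3-O1. C2-C4 drops to a single bond. C6-C2 rises to a double bond, C4-C3 rises to a double bond, and O1-C9 rises to a double bond.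

Which of these bonds moves first, and at what cost? The forecaster reasoned that the electrons would shift around the ring in one cyclic motion, and that the path would have a single stage. It argued that stretching C3-O1 would build positive character over C3, C4 and C2. The forecaster expected the methoxy group on C2 to support that charge through its lone pair. The forecaster judged that breaking C6-C9 would put charge on a carbon with no comparable support. So C3-O1 should change before C6-C9. The forecaster concluded that the transition state should be central. The forecaster reasoned that the push of the methoxy group would lower the cost, but that the two ring bonds would still have to be largely disrupted.

Testing any of this needs a common yardstick. Barriers are counted from the minimum at the reactant end of the path; unless something else is named they are given in electronic energy, in the gas phase, at B3LYP-D3(BJ)/def2-SVP. By bond order is meant the Wiberg bond order in the IAO basis.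

How many stages does the path have? The blind forecast that the path would run in one stage holds: the path has a single stage.

Where do the two breaking bonds stand near the start of the stretch? Look at C6-C9 and C3-O1 there. At 2% of the stretch of the path in which the bonds change the electronic energy at B3LYP-D3(BJ)/def2-SVP in the gas phase is 9.4 kcal/mol above the minimum at the reactant end of the path, with C6-C9 at 1.53 Å (bond order 0.94), C3-O1 at 1.57 Å (0.82).

Next comes the summit: where on the stretch does it sit? The transition state comes at 46% of the stretch of the path in which the bonds change. What kind of transition state is that? The blind forecast that the transition state would be central holds: judged by how far the bond changes have come, the transition state is central.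

How high is it? The climb to that point comes out as a barrier of 24.7 kcal/mol in electronic energy above the minimum at the reactant end of the path at B3LYP-D3(BJ)/def2-SVP in the gas phase. Beside it stands a barrier of 29.1 kcal/mol in electronic energy above the minimum at the reactant end of the path at ωB97M-V/def2-TZVP//B3LYP-D3(BJ)/def2-SVP in the gas phase. For the height, the blind forecast of 33.0 kcal/mol for the barrier in electronic energy above the minimum at the reactant end of the path at B3LYP-D3(BJ)/def2-SVP in the gas phase came out 8.3 kcal/mol too high.

Height and place still leave the sequence open. Do the two ring bonds move together, or one after the other? At the saddle point, which of them has moved on further? At the transition state, C3-O1 is further along than C6-C9. A single structure is only one snapshot, so the next thing to ask is where along the stretch each bond reaches its midpoint. C3-O1 is half changed at 32% of the stretch of the path in which the bonds change. C6-C9 is half changed at 67% of that stretch. As to the sequence, the blind forecast that C3-O1 would change before C6-C9 along the path holds: along the path C6-C9 lags behind C3-O1.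

What is left of the two ring bonds past the saddle point? At 76% of the stretch of the path in which the bonds change the electronic energy at B3LYP-D3(BJ)/def2-SVP in the gas phase is 18.7 kcal/mol above the minimum at the reactant end of the path, with C6-C9 at 2.02 Å (bond order 0.33), C3-O1 at 2.49 Å (0.05). At 76% of that stretch the path is not yet at its end: the energy there lies 23.0 kcal/mol above the minimum at the product end of the path. The calculation gives a reaction energy of -4.3 kcal/mol in electronic energy between the minima at the two ends of the path at B3LYP-D3(BJ)/def2-SVP in the gas phase.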